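Which bonds have to be made and broken in the step `[CH3:5][OH:7].COC(=O)OC[CH:4]=[O:6]>>[CH2:5]=[O:7].COC(=O)OC[CH2:4][OH:6]`, and how high is its barrier? As drawn, from left to right, this step is an uncatalysed transfer of two hydrogens from an alcohol to a carbonyl group. The bonds to be made are H5-C4 and H7-O6; the bonds to be broken are H5-C5 and O7-H7. The alcohol is methanol, `[CH3:5][OH:7]`. Its carbon C5 bears three hydrogens, H5 among them, and a single bond to O7, and O7 bears H7. The carbonyl compound is the aldehyde `COC(=O)OC[CH:4]=[O:6]`. Its carbon C4 bears one hydrogen, a double bond to O6 and a methylene group, and that methylene group is joined through an oxygen to the carbonyl carbon of a methyl carbonate. C5-O7 rises to a double bond, which gives formaldehyde, `[CH2:5]=[O:7]`, with two hydrogens on C5. C4-O6 drops to a single bond, which gives the alcohol `COC(=O)OC[CH2:4][OH:6]`: C4 now bears two hydrogens, one of them the former H5, and O6 bears the former H7. The two barriers are taken from the separated molecules; one level serves throughout, B3LYP-D3(BJ)/def2-SVP in the gas phase, for geometries and harmonic frequencies too; in this class two molecules meet at the saddle point. The zero-point energy is the vibrational energy left at absolute zero; the saddle point's share less the starting point's is added to the electronic barrier. This step's barrier goes from 19.8 kcal/mol in electronic energy to 17.6 kcal/mol with zero-point energy: by -2.2 kcal/mol. Among 131 steps of this class the correction runs from -2.9 kcal/mol to -2.0 kcal/mol in four cases of five, with -2.4 kcal/mol as its median; the step told here lies inside that range. On a further step of the class take 2.4 kcal/mol off the electronic barrier and keep a margin of 0.5 kcal/mol: that held in at least four of five counted steps. What the median correction gives here, 17.4 kcal/mol, misses the computed 17.6 kcal/mol by 0.2 kcal/mol: inside the margin. This step's electronic barrier is better taken from ωB97M-V/def2-TZVP, which on the same geometries gives 29.1 kcal/mol.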